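`C=CC[N+:7](=[CH2:4])[O-:9].FC(F)(F)C(F)(F)[CH:5]=[CH2:3]>>C=CC[N:7]1[CH2:4][CH2:3][C@@H:5](C(F)(F)C(F)(F)F)[O:9]1`

`C=CC[N+:7](=[CH2:4])[O-:9].C1CC1[CH:5]=[CH2:3]>>C=CC[N:7]1[CH2:4][CH2:3][C@@H:5](C2CC2)[O:9]1`

Read from left to right, both reactions drawn here are of one class: each is a 1,3-dipolar cycloaddition of a nitrone to an alkene.

The single change between the two structures is the group on C5: a pentafluoroethyl group in the pentafluoroethyl member, a cyclopropyl group in the cyclopropyl member. The pentafluoroethyl group is a two-carbon chain whose carbon attached to C5 bears two fluorine atoms and whose terminal carbon bears three. The cyclopropyl group is a three-membered carbon ring attached to C5 through one ring carbon. Everything else in the drawings is common to both members. The nitrone is the same molecule in each: N7 carries a formal positive charge, an allyl group and a double bond to the methylene carbon C4, and O9 carries a formal negative charge. The alkene partner has a terminal methylene carbon, C3, double-bonded to C5, and C5 bears one hydrogen beside the changed group. Two bonds form, C4-C3 and O9-C5. C4-N7 drops to a single bond, and C3-C5 drops to a single bond. C5 is thus an end of a new bond, and the changed group stands directly on a reacting atom. The allyl group on N7 lies outside the reacting atoms, and its carbon-carbon double bond is drawn intact in the products. Each product is a neutral isoxazolidine, a five-membered ring running N7, C4, C3, C5, O9 and closed by the bond from O9 to N7. C4 and C3 are ring methylene carbons; C5, next to O9, is a stereocentre bearing the changed group, and N7 keeps the allyl group.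

Which barrier is the lower is said only for gaps over 1.0 kcal/mol; for either member a barrier is the height above the separated molecules; no structure is optimised anew in the solvent model: the geometries are the gas-phase ones; the barriers are given in electronic energy, all of them at B3LYP-D3(BJ)/def2-SVP. The members are compared by their endo transition states, and the exo ones are left out.

The barriers in the gas phase are 2.6 kcal/mol for the pentafluoroethyl member and 7.4 kcal/mol for the cyclopropyl member; the gap is 4.8 kcal/mol, and the lower barrier is the pentafluoroethyl member's.

In a conductor-like polarizable continuum model of toluene the barrier is 4.2 kcal/mol for the pentafluoroethyl member and 9.0 kcal/mol for the cyclopropyl member: the pentafluoroethyl member has the lower barrier, by 4.8 kcal/mol.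

Set against the gas phase, the conductor-like model of toluene moves the pentafluoroethyl member's barrier by +1.6 kcal/mol and the cyclopropyl member's by +1.6 kcal/mol: taken as the cyclopropyl member's barrier less the pentafluoroethyl member's, the gap is +4.8 kcal/mol before the change and after, the same to the tenth.

Across 211 counted pairs of 286 reactions in this class, the sizes of the moves have these medians: 1.6 kcal/mol for a barrier, 0.3 kcal/mol for a gap; for eight of ten gaps the move is 0.5 kcal/mol or less; of the 136 pairs whose gap is called in the gas phase, the order in the conductor-like model of toluene is the same in 125, the reverse in none and too close to call in 11; this pair is among those counted.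

With a further pair of the class in view, the gap in the gas phase carries over to the conductor-like model of toluene as it is, within 0.5 kcal/mol in eight cases of ten; against a gap's 0.3 kcal/mol, a barrier's own median move is 1.6 kcal/mol: twice as much or more; the 0.5 kcal/mol comes from the spread of the gaps' moves and says nothing of the error of the continuum model.

This pair's own move of the gap, 0.0 kcal/mol, lies within the 0.5 kcal/mol that covers eight cases of ten; the pentafluoroethyl member has the lower barrier in the gas phase and in the conductor-like model of toluene alike: the order holds.

How often such an estimate holds was counted on some computed cases of the class; for further cases it may hold less often.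

On the same geometries the more reliable ωB97M-V/def2-TZVP gives gas-phase barriers of 10.1 kcal/mol for the pentafluoroethyl member and 12.8 kcal/mol for the cyclopropyl member.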